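Which bonds change in this pentafluorophenyl compound, and where does its silyl group end up?

Start from the groups at the reacting atoms in the reaction as drawn: `Fc1c(F)c(F)c(/[CH:6]=[CH:5]/[CH2:1][SiH3:4])c(F)c1F>>Fc1c(F)c(F)c([C@H:6]([CH:5]=[CH2:1])[SiH3:4])c(F)c1F`. As drawn, from left to right, this step is a 1,3-silyl shift of an allylsilane.

Take the reactant, `Fc1c(F)c(F)c(/[CH:6]=[CH:5]/[CH2:1][SiH3:4])c(F)c1F`, one atom at a time. Its backbone is a chain of three carbons, C6, C5 and C1, with a ring at one end and silicon at the other. C6 bears one hydrogen and the ring, a benzene ring of six carbons with a fluorine atom on each of the five carbons that are not joined to C6. C5 is the middle carbon and bears one hydrogen. It is doubly bonded to C6 and singly bonded to C1. C1 is a methylene carbon, with two hydrogens, and it is joined to C5 and Si4. Si4 bears three hydrogens and has C1 as its one carbon neighbour. So the silyl group stands on the carbon next to the double bond, and the ring stands on the other end of that double bond.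

Four bonds change in this step, and all of them lie along the chain. Si4-C1 breaks and Si4-C6 forms. C5-C6 drops to a single bond, and C1-C5 rises to a double bond. The ring, its fluorine atoms and every bond to hydrogen stay as drawn, so the two molecules are isomers.

The product, `[CH2:1]=[CH:5][C@H:6]([SiH3:4])c1c(F)c(F)c(F)c(F)c1F`, is new in two places: C6 now bears the silyl group beside the ring and its hydrogen, and is drawn as a stereocentre, while C1 is now a methylene end of a double bond to C5.

Both barriers count from the reactant at its lowest located minimum, at B3LYP-D3(BJ)/def2-SVP in the gas phase, with geometries and harmonic frequencies of that level; in this class one molecule passes through the saddle point. Added here is the change in zero-point energy, the energy that a molecule's vibrations keep even at absolute zero. In electronic energy 46.4 kcal/mol, with zero-point energy 45.4 kcal/mol: this reaction's correction comes to -1.0 kcal/mol. Four in five of 145 counted reactions of the class show a correction from -1.3 kcal/mol to -0.9 kcal/mol, median -1.1 kcal/mol. What to try on a further reaction of the class: take off 1.1 kcal/mol, allow a margin of 0.2 kcal/mol; at least four cases in five stayed inside that. 46.4 kcal/mol less 1.1 kcal/mol leaves 45.3 kcal/mol; computed: 45.4 kcal/mol; the gap, 0.1 kcal/mol, lies inside the margin.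

How often such an estimate holds was counted on some computed cases of the class; for further cases it may hold less often.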